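`[c:7]1(-[c:5]2[cH:9]c(cc[c:10]2[O:6]CC)C=O)[cH:4]c2nc(N)nc(c2c[c:3]1[CH3:2])N`

I begin with the atoms that flank the bond C5-C7, and I keep this drawing in front of me: `[c:7]1(-[c:5]2[cH:9]c(cc[c:10]2[O:6]CC)C=O)[cH:4]c2nc(N)nc(c2c[c:3]1[CH3:2])N`. Of the four atoms beside the axis, C9 bears a hydrogen, C10 bears an ether oxygen, C4 bears a hydrogen and C3 bears a methyl group. The ring of C5 is a benzene ring. An ethyl group finishes the ether at O6, and an aldehyde group sits on the ring atom next to C9. The ring of C7 is also a benzene ring, fused to a six-membered ring with ring nitrogens, and that fused ring carries amino groups. Start and end are drawn alike, with every bond kept. The motion is a turn about the bond linking two aromatic rings, by way of the flat form. I hold the ring of C5 still in my mind and swing the ring of C7 about the bond C5-C7. OrbMol v2 (a neural network potential) supplied both geometries and energies. Now I list what the drawing leaves open. How far do the rings turn at each stationary point? Which atoms meet on the way through? Does the frame give at the axis? How tall is the barrier, and do the two ends sit level? I take the turning first. In the first minimum the twist about C5-C7 is about 70°, at the transition state 0°, in the second minimum about 70°. In the flat form C10 lines up with C4, and C9 with C3. The torsion C10-C5-C7-C3 is -179° in the transition structure. Next I check the contacts. At the saddle point, where C10 meets C4, O6···H4 is down to 1.93 Å. At the transition state, where C9 meets C3, H9···H2 is down to 1.89 Å. Then I look at the frame. The angle C10-C5-C7 is 120° in the first minimum, 125° in the transition state and 120° in the second minimum. C5-C7 reads 1.51 Å at the saddle point, against 1.49 Å in the first minimum and 1.49 Å in the second minimum. The potential was fitted to ωB97M-V/def2-TZVPD. The energies come last on my list. Values are gas-phase electronic energy, measured from the first minimum. The full passage costs a barrier of 14.1 kcal/mol. The path began from one starting conformer. End minus start comes to 0.1 kcal/mol, and the two count as level. A second flat form, C10 beside C3, was left out.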